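`CO[c:2]1[cH:3][cH:1]o[cH:8]1.O=[N+]([O-])[CH:4]=[CH2:7]`

Both reactions bring the same nitroethene, `[CH2:7]=[CH:4][N+](=O)[O-]`, to a furan ring, and the labelled atoms play the same parts in each. Two bonds form: C1-C4, to the carbon that bears the nitro group, and C8-C7, to the methylene end. In both, the reacting atoms at the transition state form a ring of six atoms, and both transition states are endo.

One thing differs, the group on C2: a methoxy group in `CO[c:2]1[cH:3][cH:1]o[cH:8]1`, a cyano group in `N#C[c:2]1[cH:3][cH:1]o[cH:8]1`. C2 forms no new bond of its own. It sits directly beside C8, an atom that does, and C3 stands between it and C1.

What has to be known? How high is each barrier? Does the group reach the new bond at its neighbour C8? Does it reach the new bond at C1, beyond C3?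

For the energies, the level is ωB97M-V/def2-TZVP//B3LYP-D3(BJ)/def2-SVP in the gas phase and the energies are given in electronic energy, unless something else is named; a barrier is counted from the separated molecules. On the barrier itself, from the cyano member to the methoxy member the barrier in electronic energy above the separated molecules at ωB97M-V/def2-TZVP//B3LYP-D3(BJ)/def2-SVP in the gas phase goes down by 9.9 kcal/mol, from 17.6 kcal/mol to 7.7 kcal/mol.

A barrier says nothing about the bonds, and these have to be read one at a time. For that purpose, by bond order is meant the Wiberg bond order in the IAO basis, at B3LYP-D3(BJ)/def2-SVP. The group stands beside C8. The bond to ask about to begin with is C8-C7: how far has it come in each member? In the calculation, the share of its change in bond order that C8-C7 has made at the transition state of the cyano member, 58%, and that at the transition state of the methoxy member, 54%, are about the same.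

That leaves C1-C4, at the other end of the furan ring. How far has this one come? The share of its change in bond order that C1-C4 has made at the transition state of the methoxy member, 14%, is smaller than that at the transition state of the cyano member, 28%.

Within each member, which of the two bonds stands further on? At the transition state of the cyano member, C8-C7 is further along than C1-C4, and at the transition state of the methoxy member, C1-C4 is less advanced than C8-C7. How evenly do the two change? The synchronicity at the transition state of the methoxy member, 0.42, is smaller than that at the transition state of the cyano member, 0.66.

A sceptic also wants both bonds counted at once. The mean share of their change in bond order that the two forming bonds have made at the transition state of the cyano member, 43%, is larger than that at the transition state of the methoxy member, 34%. Placed on the path, the transition state of the cyano member is central, and the transition state of the methoxy member is early.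

Where does each step end? Set side by side, the reaction energy in electronic energy between the separate, relaxed molecules of the two sides at ωB97M-V/def2-TZVP//B3LYP-D3(BJ)/def2-SVP in the gas phase for the cyano member, -15.5 kcal/mol, is higher than that for the methoxy member, -24.1 kcal/mol.

Does the barrier go along with how far C1-C4 has come at the transition state?

In this pair the lower barrier in electronic energy above the separated molecules at ωB97M-V/def2-TZVP//B3LYP-D3(BJ)/def2-SVP in the gas phase goes with the smaller share of its change in bond order that C1-C4 has made at the transition state.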